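I read the groups off the drawing first: `C=C/[C:1](c1ccccc1F)=[CH:4]\[CH:7]=[CH:6]/[CH3:9]>>C=C[C@H:1](c1ccccc1F)/[CH:4]=[CH:7]\[CH:6]=[CH2:9]`. C1 carries a vinyl group and a fluorophenyl ring, and it is double-bonded to C4. C4 is joined to C7, C7 is double-bonded to C6, and C6 holds the methyl carbon C9. H9 sits on C9 at the left and on C1 at the right. H9-C1 forms and H9-C9 breaks. C9-C6 rises to a double bond, and C7-C4 rises to a double bond. C6-C7 drops to a single bond, and C4-C1 drops to a single bond.

The step drawn here, read from left to right, is a [1,5]-sigmatropic hydrogen shift.

What should this cost? The forecaster reasoned that the hydrogen must pass between two carbons through a tight cyclic arrangement. Bending the diene into the required shape should cost a little more. The forecaster reasoned that the aryl ring and the vinyl group on C1 would weakly stabilize the delocalized transition state.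

And the energy of the product? The forecaster pictured the reactant as one conjugated system that joined the aryl ring to a triene. It expected the product to keep only a diene, cut off from the vinyl and aryl groups on C1. It reasoned that this loss would push the energy up. It thought that some relief around C1 would offset part of that. It concluded that the product would lie somewhat above the reactant.

Now the energies. Energies are given in electronic energy at ωB97M-V/def2-TZVP//B3LYP-D3(BJ)/def2-SVP in the gas phase, unless something else is named, and a barrier is counted from the reactant at its lowest located minimum. In the calculation the step has a 42.1 kcal/mol barrier in electronic energy above the reactant at its lowest located minimum at ωB97M-V/def2-TZVP//B3LYP-D3(BJ)/def2-SVP in the gas phase. The blind forecast of 34.0 kcal/mol for the barrier in electronic energy above the reactant at its lowest located minimum at ωB97M-V/def2-TZVP//B3LYP-D3(BJ)/def2-SVP in the gas phase came out 8.1 kcal/mol too low.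

I commit to that saddle point and change the kind of energy. One step on, I have a 38.9 kcal/mol barrier in electronic energy with zero-point energy above the reactant at its lowest located minimum at ωB97M-V/def2-TZVP//B3LYP-D3(BJ)/def2-SVP in the gas phase. Then comes a 38.1 kcal/mol barrier in enthalpy above the reactant at its lowest located minimum at ωB97M-V/def2-TZVP//B3LYP-D3(BJ)/def2-SVP in the gas phase.

The free energy of activation is the free energy of the saddle point minus that of the reactant. For that quantity the calculation returns a 40.3 kcal/mol barrier in free energy (harmonic, 1 M) above the reactant at its lowest located minimum at ωB97M-V/def2-TZVP//B3LYP-D3(BJ)/def2-SVP in the gas phase. The low modes come next, and I note a 39.9 kcal/mol barrier in free energy (low modes after Grimme, 1 M) above the reactant at its lowest located minimum at ωB97M-V/def2-TZVP//B3LYP-D3(BJ)/def2-SVP in the gas phase.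

Now I keep the structures and change the level. On the geometries optimised at B3LYP-D3(BJ)/def2-SVP, the saddle point's and those of the minima on both sides, the barrier in electronic energy above the reactant at its lowest located minimum in the gas phase comes to 40.7 kcal/mol at B3LYP-D3(BJ)/def2-SVP, 38.8 kcal/mol at PBE0-D3(BJ)/def2-SVP, 39.7 kcal/mol at PBE0-D3(BJ)/def2-TZVP, 41.1 kcal/mol at ωB97X-D/def2-SVP and 42.1 kcal/mol at ωB97M-V/def2-TZVP.

I add a continuum medium at the end. Going from the gas phase to the SMD (solvation model based on density) continuum model of acetonitrile at B3LYP-D3(BJ)/def2-SVP, in electronic energy, moves the barrier, counted from the reactant at its lowest located minimum, by 0.8 kcal/mol, which counts as about the same.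

Where does the step lead?

I get a 3.4 kcal/mol reaction energy in electronic energy between the minima at the two ends of the path at ωB97M-V/def2-TZVP//B3LYP-D3(BJ)/def2-SVP in the gas phase. The blind forecast of 4.0 kcal/mol for the reaction energy in electronic energy between the separate, relaxed molecules of the two sides at ωB97M-V/def2-TZVP//B3LYP-D3(BJ)/def2-SVP in the gas phase came out 1.7 kcal/mol too low, which counts as a hit.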